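`C[C:3](=O)[O:8]/[CH:6]=[N:9]/c1cccc([N+](=O)[O-])c1>>C[C:3](=O)[N:9](c1cccc([N+](=O)[O-])c1)[CH:6]=[O:8]`

`CC(C)/[N:9]=[CH:6]/[O:8][C:3](C)=O>>CC(C)[N:9]([C:3](C)=O)[CH:6]=[O:8]`

The two reactions drawn here belong to one class: read from left to right, each is a Mumm rearrangement.

What stays the same in both: an acetyl group, with C3 as its carbonyl carbon, sits on O8. O8 is joined to C6, a carbon carrying one hydrogen, and C6 is double-bonded to N9. Each reactant is this one open chain with a substituent on N9.

The bond changes are identical for the 3-nitrophenyl member and the isopropyl member. N9-C3 forms and O8-C3 breaks, which hands the acetyl group from oxygen O8 to nitrogen N9. C6-O8 rises to a double bond, and C6-N9 drops to a single bond.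

The one group that differs is the substituent on N9, so it sits directly on the atom that gains the new bond. In the 3-nitrophenyl member, N9 is bonded to a carbon of a benzene ring. The nitro group stands on that ring, meta to this carbon, and touches no reacting atom. In the isopropyl member, N9 is bonded to a carbon carrying two methyl groups and one hydrogen. No bond inside either substituent forms or breaks.

Each product has three groups on N9: the acetyl group through C3, a formyl group made of C6, its hydrogen and O8, and the unchanged substituent.

The geometries come from the gas phase for both media; a gap is called only where it is larger than 1.0 kcal/mol; a barrier means, for both members, the height above the reactant at its lowest located minimum; all barriers here are electronic energies from one level, B3LYP-D3(BJ)/def2-SVP.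

In the gas phase one finds a barrier of 22.2 kcal/mol for the 3-nitrophenyl member and of 23.5 kcal/mol for the isopropyl member, a gap of 1.3 kcal/mol with the 3-nitrophenyl member as the lower.

The 3-nitrophenyl member comes to a barrier of 22.1 kcal/mol in a conductor-like polarizable continuum model of acetonitrile, the isopropyl member to one of 22.7 kcal/mol; with 0.6 kcal/mol between the two, the barriers are too close to call.

The change from the gas phase to the conductor-like model of acetonitrile moves the 3-nitrophenyl member's barrier by -0.1 kcal/mol and the isopropyl member's by -0.8 kcal/mol; taken as the isopropyl member's barrier less the 3-nitrophenyl member's, the gap is +1.3 kcal/mol in the gas phase and +0.6 kcal/mol in the conductor-like model of acetonitrile, a move of 0.7 kcal/mol.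

Across 136 counted pairs of 109 reactions in this class, a gap moves by 0.5 kcal/mol in the median where a barrier moves by 0.7 kcal/mol (sizes alone), and by 1.0 kcal/mol or less in eight pairs of ten; counted over the 70 pairs whose gap is called in the gas phase: the same order in the conductor-like model of acetonitrile in 51, the other order in none, too close to call in 19; this pair is among those counted.

If a further pair of this class is in question, the gap in the conductor-like model of acetonitrile is estimated as the gap in the gas phase, plus or minus 1.0 kcal/mol in eight cases of ten; a barrier by itself moves by 0.7 kcal/mol in the median, more than a gap (0.5 kcal/mol) but less than twice as far; what is counted is how the change of medium carries through a pair, not the error of the continuum model.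

This pair's gap moves by 0.7 kcal/mol, within the 1.0 kcal/mol that eight of ten keep; the 3-nitrophenyl member has the lower barrier in the gas phase; in the conductor-like model of acetonitrile the two are too close to call.

How often such an estimate holds was counted on some computed cases of the class; for further cases it may hold less often.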